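For the step `CC[C:5]([C+](Cl)[CH:3]=[CH2:2])=[CH2:4]>>CC[C:5]1=C(Cl)[CH+:3][CH2:2][CH2:4]1`, what barrier does the calculation give, where does this step stand among its class, and what allowance belongs to a next step of that class?

One bond has to be made, C2-C4, and C2-C3 and C5-C4 each drop to a single bond. As drawn, from left to right, this step is a 4 pi electrocyclic ring closure of a pentadienyl cation.

The reactant is an open-chain cation of five carbons, read along the chain as C4, C5, the chlorine-bearing carbon, C3 and C2. The formal positive charge stands on the chlorine-bearing carbon, the middle atom of that chain, and a carbon-carbon double bond lies on each side of it. On one side, C5 carries an ethyl group and is joined by its double bond to C4, a methylene end. On the other side, C3 carries one hydrogen and is joined by its double bond to C2, the second methylene end. The two atoms that have to meet, C2 and C4, therefore bear hydrogens alone, while both substituents, the chlorine and the ethyl group, stand on inner carbons of the chain. The ethyl group takes part in none of the bond changes, and the chlorine stays on its carbon throughout.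

The new C2-C4 bond closes a five-membered ring of carbon atoms, in which C2 and C4 are now methylene groups, a double bond joins C5 to the chlorine-bearing carbon, and C3, with its one hydrogen, bears the formal positive charge.

Geometries from B3LYP-D3(BJ)/def2-SVP; on them electronic energies in the gas phase, barriers from the reactant at its lowest located minimum.

This step's barrier reads 8.2 kcal/mol at B3LYP-D3(BJ)/def2-SVP and 7.6 kcal/mol at B3LYP-D3(BJ)/def2-TZVP, a move by -0.6 kcal/mol.

Eight of ten of the 188 steps of its class computed alike show a move between -0.8 kcal/mol and +0.4 kcal/mol, with a median of 0.0 kcal/mol: this step lies inside that span.

The class's median move, 0.0 kcal/mol, is small: what counts on a next step of this class computed alike is the allowance: the barrier at B3LYP-D3(BJ)/def2-SVP with the median added came within 0.8 kcal/mol of the barrier at B3LYP-D3(BJ)/def2-TZVP in eight of ten or more of these steps.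

For this step the sum is 8.2 kcal/mol and the barrier at B3LYP-D3(BJ)/def2-TZVP 7.6 kcal/mol: 0.6 kcal/mol apart, within the allowance; without the median added the miss is 0.6 kcal/mol; this step is itself among the 188 steps counted.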